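The forecaster saw the two drawn structures, the list of bonds that change, and the level and medium of the calculation; no energy, no length and no bond order lay before it. The step is `[H]/[N:7]=[C:4](/[C:1](C)=[C:9](\C)N)[NH2:6]>>C[C:1](=[C:4]=[NH:7])[C:9](C)(N)[NH2:6]`. In the reactant `[H]/[N:7]=[C:4]([NH2:6])/[C:1](C)=[C:9](\C)N` the amino nitrogen N6 sits on C4, the carbon that also carries the imine nitrogen N7. C4 is joined to C1, and C1 is joined by a double bond to C9, which bears a methyl group and an amino group of its own. In the product `C[C:1](=[C:4]=[NH:7])[C:9](C)(N)[NH2:6]` N6 has moved along this chain of three carbons. C9-N6 forms and C4-N6 breaks. C1-C9 drops to a single bond and C4-C1 rises to a double bond. The atoms N6, C4, C1 and C9 close a ring of four at the transition state.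

From these structures alone the forecaster reasoned that a shift of this type should have no cheap route. It thought that the lone pair on the migrating nitrogen could bridge both carbon ends at once, and it expected this to ease the cost only in part. The forecaster argued that the conjugated array of the reactant would have to be given up, so it expected the product to lie above the reactant in energy. The forecaster inferred that the transition state should therefore sit toward the product side. It pictured a bridged nitrogen that would stand at a stretched, partial-bond distance from each carbon. The forming contact was expected to be the shorter of the two.

Turning to the geometry, the saddle point of the calculation has lengths of 1.82 Å for C9-N6 and 1.54 Å for C4-N6 at the transition state. The forecast that the forming contact would be the shorter of the two does not hold. For reference, the path shows C4-N6 measuring 1.40 Å at the reactant end of the path and C9-N6 measuring 1.47 Å at the product end of the path. The saddle point carries a single imaginary frequency of 248i cm-1, and of the stretching of the two forming and breaking bonds in the imaginary mode, C9-N6 makes up 95%.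

How far each bond has changed is a question of bond orders; the charges are IAO charges and the bond orders are of Wiberg's kind, in the IAO basis, at B3LYP-D3(BJ)/def2-SVP. The calculation gives a bond order of 0.56 for C9-N6 at the transition state and a bond order of 0.83 for C4-N6. Expressed as progress, C9-N6 has covered 56% of the way to its product bond order, while C4-N6 has covered 26% of the way to its product bond order. For the pair, the two forming and breaking bonds have made 41% of their change in bond order on average. As for the course of the whole path, along the path the bonds change in one stage, and along the path C9-N6 changes before C4-N6.

The energies need a convention: barriers are counted from the minimum at the reactant end of the path; unless something else is named they are given in electronic energy, in the gas phase, at ωB97M-V/def2-TZVP//B3LYP-D3(BJ)/def2-SVP. The calculation gives a 51.7 kcal/mol barrier in electronic energy above the minimum at the reactant end of the path at ωB97M-V/def2-TZVP//B3LYP-D3(BJ)/def2-SVP in the gas phase. Between the two ends it gives a reaction energy of 21.3 kcal/mol in electronic energy between the minima at the two ends of the path at ωB97M-V/def2-TZVP//B3LYP-D3(BJ)/def2-SVP in the gas phase.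

The items of the forecast can now be taken one by one. On the height of the barrier, the blind forecast of 50.0 kcal/mol for the barrier in electronic energy above the minimum at the reactant end of the path at ωB97M-V/def2-TZVP//B3LYP-D3(BJ)/def2-SVP in the gas phase came out 1.7 kcal/mol too low, which counts as a hit. On the forming bond, the blind forecast of 1.95 Å for C9-N6 at the transition state came out 0.13 Å too long, which counts as a hit. On the breaking bond, the forecast of 2.05 Å for C4-N6 came out 0.51 Å too long. On the position of the saddle point along the path, the blind forecast that the transition state would be late does not hold: the transition state is central.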